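Let us begin with what stays put. Both reactions use one substrate, `n1(cc(-c2ccccc2)c2[c:7]([Cl:9])nc(N)nc21)Cc1c(C)c(OC)c(cn1)C`, and on the board we circle the ring carbon C7, which is bonded to a ring nitrogen and carries the chlorine Cl9. The amino group, the phenyl group and the methylene link to the pyridine ring are common to both reactions as well. What we swap is the partner: the thiophenolate, `c1([S-:6])ccccc1`, in one reaction and the methanethiolate, `C[S-:6]`, in the other. Each partner brings a negatively charged sulfur, S6. In the thiophenolate S6 carries a phenyl ring, and in the methanethiolate it carries a methyl group. In both reactions C7-S6 forms, C7-Cl9 breaks, and chloride is the second product. Of the three reacting atoms, then, our change touches S6 alone, and C7 and Cl9 are common to both. Each step is an attack of an anionic nucleophile at an aromatic carbon that bears a halogen.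

That leaves us with three questions. Does the group on sulfur alter the height of the barrier, and in which direction? Does the change show up at C7-S6, at C7-Cl9, or at both? Do the products differ in energy too?

We need energies now, and gas-phase electronic energy is meant, measured from the complex of the two partners. A neural network potential named OrbMol v2 yielded both energies and geometries. Putting the two partners side by side, the calculation finds that from the methanethiolate member to the thiophenolate member the barrier goes up by 8.3 kcal/mol, from 8.3 kcal/mol to 16.6 kcal/mol. The barrier starts from a single conformer and arrangement of the partners, and a lower one is not ruled out.

Now we draw the transition state of each member. Our change stands on S6. The bond to ask about next is C7-S6, the new bond. How long is it in each member? In the computed structures, C7-S6 at the transition state of the thiophenolate member, 2.27 Å, is shorter than that bond at the transition state of the methanethiolate member, 2.42 Å.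

We move along the board to the other reacting bond, C7-Cl9, on the far side of C7 from our change. What do the two members show there? The optimised saddle points have it that C7-Cl9 at the transition state of the methanethiolate member, 1.78 Å, and that bond at the transition state of the thiophenolate member, 1.81 Å, are about the same.

Now the products, where S6 is bonded to C7 and Cl9 has left as chloride. How do the two members compare in energy? Computed for each member, the reaction energy from start to end of the path, with the products still together as one complex for the thiophenolate member, -7.0 kcal/mol, is higher than that for the methanethiolate member, -31.0 kcal/mol. The potential imitates ωB97M-V/def2-TZVPD. To agree with DFT on similar steps, the energy of the saddle point was lowered by three tenths of a kcal/mol.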